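The drawing `COC[CH2:3][CH2:5][S@:6](C)=[O:8]>>COC[CH:3]=[CH2:5].C[S:6][OH:8]` shows what sits at the reacting atoms: C5 is a methylene carbon bonded to the sulfur S6, and its neighbour C3 is a methylene carbon carrying a methoxymethyl group and the hydrogen H3. The step drawn here, read from left to right, is a sulfoxide syn elimination. S6 bears a methyl group and the oxygen O8, and it is drawn as a stereocentre. The reactant `COC[CH2:3][CH2:5][S@:6](C)=[O:8]` is a methyl sulfoxide whose chain ends in a methoxy group. The product side has two molecules: `[CH2:5]=[CH:3]COC`, which is allyl methyl ether, and `C[S:6][OH:8]`, which is methanesulfenic acid. H3 passes from C3 to O8: C3-H3 breaks and O8-H3 forms. C5-S6 breaks, which parts the sulfur fragment from the carbon chain. C3-C5 rises to a double bond, the alkene of the ether. The sulfur-oxygen bond, drawn double in the sulfoxide, is drawn single in the acid, where O8 is a hydroxyl oxygen on S6. By reaction energy is meant the difference between the separate, relaxed molecules of the two sides; electronic energies in the gas phase are used throughout; one set of geometries, optimised at B3LYP-D3(BJ)/def2-SVP, serves both levels. This step's reaction energy is 7.8 kcal/mol at B3LYP/def2-SVP and 14.0 kcal/mol at B3LYP-D3(BJ)/def2-SVP: a shift of +6.2 kcal/mol. Within the class, over 87 counted steps, the median shift is +7.5 kcal/mol and eight of ten fall between +6.2 kcal/mol and +11.4 kcal/mol; this step is among those counted and lies at the lower end of that span. Given a further step of the class, add 7.5 kcal/mol to its reaction energy at B3LYP/def2-SVP to estimate the one at B3LYP-D3(BJ)/def2-SVP, with a margin of 3.9 kcal/mol, that span's farthest reach from its median; the margin tells how well the one level can stand in for the other in this class, not how accurate either is. Applied to this step, the rule turns 7.8 kcal/mol into 15.3 kcal/mol (plus 7.5 kcal/mol), where B3LYP-D3(BJ)/def2-SVP gives 14.0 kcal/mol; the two values lie 1.3 kcal/mol apart, inside the margin. A basis as small as def2-SVP describes oxidised sulfur poorly. With the geometries unchanged, a better level, ωB97M-V/def2-TZVP, gives this step a reaction energy of +21.0 kcal/mol.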